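In `C[N+:1](=[CH2:9])[N-:6]C(=O)C(F)(F)F` the methylene carbon C9 stands at the end of a double bond to N1. N1 bears a methyl group and the formal positive charge. Its neighbour N6 bears the formal negative charge and a trifluoroacetyl group, attached through the carbonyl carbon. The second molecule, `Brc1ccc([C:4]#[CH:5])cc1`, has a triple bond between C4 and C5: C4 carries the bromophenyl ring, with the bromine para to the alkyne, and C5 carries a hydrogen.

The atoms C9, N1 and N6 make a three-atom chain whose two ends can add across C4-C5 in two ways. Two bonds form on each path, and the paths differ in which alkyne carbon goes to which end of the chain. The path named substituted carbon at nitrogen, `C[N+:1](=[CH2:9])[N-:6]C(=O)C(F)(F)F.Brc1ccc([C:4]#[CH:5])cc1>>C[N:1]1[CH2:9][CH:5]=[C:4](c2ccc(Br)cc2)[N:6]1C(=O)C(F)(F)F`, joins C9 to C5 and N6 to C4. Here the bromophenyl group ends up on the ring carbon bonded to N6. The path named substituted carbon at carbon, `C[N+:1](=[CH2:9])[N-:6]C(=O)C(F)(F)F.Brc1ccc([C:4]#[CH:5])cc1>>C[N:1]1[CH2:9][C:4](c2ccc(Br)cc2)=[CH:5][N:6]1C(=O)C(F)(F)F`, joins C9 to C4 and N6 to C5. Here the bromophenyl group ends up on the ring carbon bonded to C9. On either path C9-N1 drops to a single bond, and the triple bond C4-C5 is left as a double bond. Each product holds a five-membered ring with two neighbouring nitrogen atoms.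

From the charges as drawn, one would expect C9 to be the electrophilic end and N6 the nucleophilic end. The trifluoroacetyl group should damp the nucleophilicity of N6. The forecaster reasoned that the aryl ring would polarise the alkyne, with C5 the site a nucleophile should prefer. The forecaster thought that C4 could stabilise developing positive character by delocalisation into the ring. N6 would reach the unsubstituted alkyne end on the substituted carbon at carbon path, and C4 would meet the small methylene carbon there. The other path would bring the acylated nitrogen to the aryl-bearing carbon and would set the trifluoroacetyl group close to the ring. The forecaster expected that the substituted carbon at carbon path would have the lower barrier.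

What follows is electronic energy at ωB97M-V/def2-TZVP on geometries from B3LYP-D3(BJ)/def2-SVP in the gas phase, with each barrier counted from the separated molecules, wherever nothing else is named. The blind forecast that the substituted carbon at carbon path would have the lower barrier does not hold: the barrier in electronic energy above the separated molecules at ωB97M-V/def2-TZVP//B3LYP-D3(BJ)/def2-SVP in the gas phase on the substituted carbon at carbon path, 11.6 kcal/mol, and that on the substituted carbon at nitrogen path, 12.2 kcal/mol, are about the same.

The two saddle points can now be read bond by bond. Each is described by two lengths, one for the new bond at C9 and one for the new bond at N6. The bond orders are of Wiberg's kind, in the IAO basis, at B3LYP-D3(BJ)/def2-SVP. Starting with the pair C9-C4 and N6-C5, the optimised structure has 2.17 Å for C9-C4 and 2.29 Å for N6-C5 at the transition state of the substituted carbon at carbon path. The pair C9-C5 and N6-C4 comes to 2.08 Å for C9-C5 and 2.71 Å for N6-C4 at the transition state of the substituted carbon at nitrogen path. At the transition state of the substituted carbon at nitrogen path, N6-C4 is less advanced than C9-C5.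

How far have the forming bonds come by this point? The mean share of their change in bond order that the two forming bonds have made at the transition state of the substituted carbon at carbon path, 29%, and that at the transition state of the substituted carbon at nitrogen path, 24%, are about the same. The transition state is early in both paths. And how evenly do the two forming bonds share the change? The synchronicity at the transition state of the substituted carbon at carbon path, 0.81, is larger than that at the transition state of the substituted carbon at nitrogen path, 0.47.

Back at the energies, the gap between the two saddle points is the quantity to weigh. The barrier in electronic energy above the separated molecules at ωB97M-V/def2-TZVP//B3LYP-D3(BJ)/def2-SVP in the gas phase of the substituted carbon at nitrogen path and that of the substituted carbon at carbon path lie 0.6 kcal/mol apart, which counts as about the same. The substituted carbon at carbon path and the substituted carbon at nitrogen path lie too close to name a winner.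

The products offer a further comparison, between the two ring isomers. The reaction energy in electronic energy between the separate, relaxed molecules of the two sides at ωB97M-V/def2-TZVP//B3LYP-D3(BJ)/def2-SVP in the gas phase on the substituted carbon at carbon path, -58.5 kcal/mol, and that on the substituted carbon at nitrogen path, -58.4 kcal/mol, are about the same. The same two paths can also be set side by side with the method used for the geometries, where the barrier in electronic energy above the separated molecules at B3LYP-D3(BJ)/def2-SVP in the gas phase on the substituted carbon at nitrogen path, 4.5 kcal/mol, is lower than that on the substituted carbon at carbon path, 7.4 kcal/mol.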